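Take the drawing as it stands: `C1CC(Cn2nc(C)[c:8]c2N(C(=O)Cn2nc(-c3ccccc3)nn2)C[CH:2]=[CH2:9])CCC1>>c1(nnn(n1)CC(N1C[CH:2][CH2:9][c:8]2c(C)nn(CC3CCCCC3)c12)=O)-c1ccccc1`. C8 is a carbon of the five-membered ring and bears the unpaired electron. One of its ring neighbours carries the methyl group, and the other carries the amide nitrogen. The ring nitrogen next to that second neighbour holds a cyclohexylmethyl group. The amide nitrogen also holds the allyl group, whose methylene is bonded to C2, and C2 is double-bonded to the terminal C9. On the carbonyl side of the amide, a methylene links to a tetrazole ring bearing a phenyl group. What must change? C9-C8 forms, and C9-C2 becomes a single bond. In the product, the unpaired electron sits on C2.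

What happens here is a closure of a six-membered ring by an aryl radical at an allyl group.

A drawing shows only the two sides, so what has to be known next? How far apart are C8 and C9 at the saddle point, and how much of the double bond remains in C9-C2? The transition state shows C9-C8 at 2.31 Å at the saddle point and C9-C2 measuring 1.35 Å at the saddle. What should these lengths be set beside? The drawn double bond has a C9-C2 length of 1.32 Å at the reactant end of the path. The single bond has C9-C2 at 1.49 Å at the product end of the path, and the new bond has C9-C8 at 1.50 Å at the product end of the path.

The drawing alone gives no height for the barrier, so an energy is needed. For the energies, counting starts at the reactant-side minimum, with gas-phase free energy (1 atm, 298 K, Grimme's treatment of low modes). Behind the energies and structures stands the neural network potential OrbMol v2. How high is the climb? The ring closure has a barrier that comes to 7.4 kcal/mol. And where do the two sides stand? The step comes with a reaction energy that comes to -42.2 kcal/mol between the path's two minima. The path began from a single starting conformer. The potential approximates ωB97M-V/def2-TZVPD.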